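`C[C:8]([CH3:5])=[C:9](C)[C:1](c1ccccc1Cl)=[O:7]`

The carbonyl carbon C1 of this ketone carries a benzene ring with a chlorine atom on the ring position next to the point of attachment. On its other side C1 is joined to C9, which bears a methyl group and is double-bonded to C8. C8 carries two methyl groups, and one of these has the carbon C5, with H5 among its hydrogens. O7 is the carbonyl oxygen. The step as drawn is `C[C:8]([CH3:5])=[C:9](C)[C:1](c1ccccc1Cl)=[O:7]>>C[C:8](=[CH2:5])/[C:9](C)=[C:1](/c1ccccc1Cl)[OH:7]`. The step drawn here, read from left to right, is a [1,5] sigmatropic shift of hydrogen from a methyl group, cis to the carbonyl group, to the oxygen of an enone or enal, giving a dienol. Read from the two structures, H5-C5 breaks and H5-O7 forms in the same step. In the drawing, C5-C8 rises to a double bond and C8-C9 drops to a single bond. C9-C1 rises to a double bond and C1-O7 drops to a single bond. The product `[CH2:5]=[C:8](C)/[C:9](C)=[C:1](\[OH:7])c1ccccc1Cl` thus has a methylene end at C5 and a hydroxyl group on C1.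

How high is the saddle point between these two structures? From which point is its height counted? What happens to the number when the level of theory or the surroundings are changed? And where does the step end in energy?

The level is ωB97M-V/def2-TZVP//B3LYP-D3(BJ)/def2-SVP in the gas phase, the energies are given in electronic energy and a barrier is counted from the reactant at its lowest located minimum, unless something else is named. For this saddle point the calculation finds a barrier of 29.7 kcal/mol at ωB97M-V/def2-TZVP//B3LYP-D3(BJ)/def2-SVP in the gas phase, in electronic energy, above the reactant at its lowest located minimum. The path also has a starting point of its own, and counting from there yields a barrier of 29.7 kcal/mol at ωB97M-V/def2-TZVP//B3LYP-D3(BJ)/def2-SVP in the gas phase, in electronic energy, above the minimum at the reactant end of the path.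

The next thing to vary is the method applied to the structures. Level after level on the same structures (the saddle point and the minima on both sides, from B3LYP-D3(BJ)/def2-SVP), the barrier in electronic energy above the reactant at its lowest located minimum in the gas phase reads 26.6 kcal/mol at B3LYP-D3(BJ)/def2-SVP, 29.8 kcal/mol at M06-2X/6-311+G(d,p), 25.7 kcal/mol at PBE0-D3(BJ)/def2-TZVP and 29.7 kcal/mol at ωB97M-V/def2-TZVP. How far does each of two of these levels stand from the level of the geometry itself? For the first of them, going from B3LYP-D3(BJ)/def2-SVP to M06-2X/6-311+G(d,p)//B3LYP-D3(BJ)/def2-SVP, in electronic energy in the gas phase, raises the barrier, counted from the reactant at its lowest located minimum, by 3.2 kcal/mol. For the second, going from B3LYP-D3(BJ)/def2-SVP to PBE0-D3(BJ)/def2-TZVP//B3LYP-D3(BJ)/def2-SVP, in electronic energy in the gas phase, moves the barrier, counted from the reactant at its lowest located minimum, by 0.9 kcal/mol: the two values count as about the same.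

The surroundings come last, with two solvents, each treated by two continuum models. For the one solvent, at B3LYP-D3(BJ)/def2-SVP, in electronic energy, a conductor-like polarizable continuum model of acetonitrile in place of the gas phase moves the barrier, counted from the reactant at its lowest located minimum, by 0.7 kcal/mol: the two values count as about the same; likewise, at B3LYP-D3(BJ)/def2-SVP, in electronic energy, the SMD (solvation model based on density) continuum model of acetonitrile in place of the gas phase moves the barrier, counted from the reactant at its lowest located minimum, by 0.5 kcal/mol: the two values count as about the same. For the other solvent, at B3LYP-D3(BJ)/def2-SVP, in electronic energy, a conductor-like polarizable continuum model of toluene in place of the gas phase moves the barrier, counted from the reactant at its lowest located minimum, by 0.4 kcal/mol: the two values count as about the same; likewise, at B3LYP-D3(BJ)/def2-SVP, in electronic energy, the SMD (solvation model based on density) continuum model of toluene in place of the gas phase moves the barrier, counted from the reactant at its lowest located minimum, by 0.3 kcal/mol: the two values count as about the same.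

Where, then, does the step lead? The step has a reaction energy of 10.4 kcal/mol at B3LYP-D3(BJ)/def2-SVP in the gas phase, in electronic energy, between the minima at the two ends of the path. It has a reaction energy of 9.0 kcal/mol at ωB97M-V/def2-TZVP//B3LYP-D3(BJ)/def2-SVP in the gas phase, in electronic energy, between the minima at the two ends of the path.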